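`C=C[C:2](C(=O)OC)=[N+:8]=[N-:9].CO[C:3]#[C:5]C`

On the diazo carbon C2 sit a vinyl group and a methyl ester group, and the alkyne carries a methoxy group on C3 and a methyl group on C5: `C=C[C:2](C(=O)OC)=[N+:8]=[N-:9].CO[C:3]#[C:5]C>>C=C[C@@:2]1(C(=O)OC)[N:8]=[N:9][C:3](OC)=[C:5]1C`. The step drawn here, read from left to right, is a 1,3-dipolar cycloaddition of a diazo compound to an alkyne. In the diazo compound, C2 has a double bond to N8, and N8 has a double bond to the end nitrogen N9; as drawn, N8 bears the formal plus charge and N9 the formal minus charge. C3 and C5 are the two ends of the triple bond, and their substituents differ. Two bonds form: C2-C5 joins the diazo carbon to the methyl-bearing alkyne carbon, and N9-C3 joins the end nitrogen to the methoxy-bearing one. C2-N8 drops to a single bond. C5-C3 is a triple bond in the alkyne and a double bond in the product. The product is a five-membered ring made of C2, N8, N9, C3 and C5, and it has no formal charges. C2 is a stereocentre in the product, drawn with one configuration. Each barrier stands above the separated molecules; every structure stays as optimised in the gas phase; a solvent model changes the energy alone; every barrier here is an electronic energy at B3LYP-D3(BJ)/def2-SVP. From a conductor-like polarizable continuum model of acetonitrile to the SMD (solvation model based on density) continuum model of acetonitrile this step's barrier goes from 19.3 kcal/mol to 18.9 kcal/mol: the change of model shifts the barrier by -0.4 kcal/mol. Among the steps counted for the class, 520 in all, the median shift of the barrier is -0.8 kcal/mol; eight of ten lie between -1.3 kcal/mol and -0.2 kcal/mol; this step, itself counted, lies within that span. As for a further step of this class, the barrier in the SMD model of acetonitrile is estimated as the one in the conductor-like model of acetonitrile less 0.8 kcal/mol; the margin that goes with the estimate is 0.6 kcal/mol (so far does the span reach from its median); the margin is on the shift alone, not on how true either model is; more than half of the median shift is margin here (0.6 kcal/mol of 0.8 kcal/mol): the direction carries to a further step, the size much less so. With this step's own numbers the rule reads 19.3 kcal/mol less 0.8 kcal/mol, or 18.5 kcal/mol, and the calculation in the SMD model of acetonitrile has 18.9 kcal/mol; the gap, 0.4 kcal/mol, lies inside the margin; the barrier in the conductor-like model of acetonitrile, left as it is, lies just as far from the value computed in the SMD model of acetonitrile, 0.4 kcal/mol.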